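Before any barrier is quoted, the drawing has to be read. The step as drawn is `C/[N+:4]([O-:3])=[CH:1]/c1cccs1.C[CH:6]=[CH2:8]>>C[N:4]1[O:3][C@H:6](C)[CH2:8][C@H:1]1c1cccs1`. On the left, C1 carries a hydrogen and a thiophene ring, and it is double-bonded to N4. N4 carries a formal positive charge, a methyl group and O3, which has the formal negative charge. In the partner, C6 carries a hydrogen and a methyl group, and C8 is a methylene end. On the right, C1-C8 and O3-C6 are new bonds, so C1, N4, O3, C6 and C8 now make a ring of five atoms. C1-N4 drops to a single bond, and so does C8-C6.

The step drawn here, read from left to right, is a 1,3-dipolar cycloaddition of a nitrone to an alkene.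

A sceptic has questions at this point. How high is the saddle point? Which kind of energy is meant by that height, and does the figure stay put when the kind is changed?

What follows is electronic energy at ωB97M-V/def2-TZVP on geometries from B3LYP-D3(BJ)/def2-SVP in the gas phase, with each barrier counted from the complex of the two partners, wherever nothing else is named. On that footing, the calculation finds a barrier that comes to 22.6 kcal/mol above the complex of the two partners, in electronic energy at ωB97M-V/def2-TZVP//B3LYP-D3(BJ)/def2-SVP in the gas phase.

What happens once zero-point energy is counted? The climb then comes out as a barrier that comes to 23.4 kcal/mol above the complex of the two partners, in electronic energy with zero-point energy at ωB97M-V/def2-TZVP//B3LYP-D3(BJ)/def2-SVP in the gas phase.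

The next kind to examine is the enthalpy. The enthalpy of activation is the difference in heat content between the saddle point and the starting structure. For this saddle point, the computed value is a barrier that comes to 22.0 kcal/mol above the complex of the two partners, in enthalpy at ωB97M-V/def2-TZVP//B3LYP-D3(BJ)/def2-SVP in the gas phase.

What does the free energy say? The harmonic treatment brings a barrier that comes to 26.8 kcal/mol above the complex of the two partners, in free energy (harmonic, 1 atm) at ωB97M-V/def2-TZVP//B3LYP-D3(BJ)/def2-SVP in the gas phase. Does the treatment of the low modes matter? The version after Grimme has a barrier that comes to 25.4 kcal/mol above the complex of the two partners, in free energy (low modes after Grimme, 1 atm) at ωB97M-V/def2-TZVP//B3LYP-D3(BJ)/def2-SVP in the gas phase.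

One choice remains open, the standard state. For the harmonic treatment, the other standard state gives a barrier that comes to 26.8 kcal/mol above the complex of the two partners, in free energy (harmonic, 1 M) at ωB97M-V/def2-TZVP//B3LYP-D3(BJ)/def2-SVP in the gas phase. With the low modes after Grimme, the same choice gives a barrier that comes to 25.4 kcal/mol above the complex of the two partners, in free energy (low modes after Grimme, 1 M) at ωB97M-V/def2-TZVP//B3LYP-D3(BJ)/def2-SVP in the gas phase.

Where does the step lead once the saddle point is passed?

The step has a reaction energy of -22.1 kcal/mol between the minima at the two ends of the path, in electronic energy at ωB97M-V/def2-TZVP//B3LYP-D3(BJ)/def2-SVP in the gas phase.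

The same path has a reaction energy of -13.6 kcal/mol between the minima at the two ends of the path, in electronic energy at B3LYP-D3(BJ)/def2-SVP in the gas phase.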